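`c1csc([C:5]#[N+:7][O-:1])c1.CC[C:2]#[CH:3]`

Start with the two bonds that have to be made, C5-C3 and O1-C2, and find them in the reaction as drawn: `c1csc([C:5]#[N+:7][O-:1])c1.CC[C:2]#[CH:3]>>CC[c:2]1[o:1][n:7][c:5](-c2cccs2)[cH:3]1`. As drawn, from left to right, this step is a 1,3-dipolar cycloaddition of a nitrile oxide to an alkyne.

Take the left-hand partner, `[O-:1][N+:7]#[C:5]c1cccs1`. It has a five-membered ring holding one sulfur atom. That ring carries C5. C5 is tied by a triple bond to N7, which bears a formal positive charge, and N7 carries O1, which bears a formal negative charge. The other partner, `[CH:3]#[C:2]CC`, is a terminal alkyne: C3 bears the hydrogen, C2 bears the ethyl group, and a triple bond joins the two. So you can pair off the ends: C5 goes to C3, and O1 goes to C2.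

Now read the product, `CC[c:2]1[cH:3][c:5](-c2cccs2)[n:7][o:1]1`. It has a new five-membered ring made of one oxygen, one nitrogen and three carbons. In that ring O1 is bonded to N7 and C2, C5 is bonded to N7 and C3, and C3 is bonded to C2. The ethyl group stays on C2, the sulfur ring stays on C5, and C3 keeps its hydrogen. As drawn, nothing has to break outright: the two new bonds close the ring, and every atom of both partners stays in the product. C5-N7 and C3-C2, triple bonds in the reactants, remain as ring bonds in the product.

Before you follow the path, settle two conventions. Here, unless something else is named, barriers are counted from the complex of the two partners and given in electronic energy, in the gas phase, at B3LYP-D3(BJ)/def2-SVP. Also, by bond order is meant the Wiberg bond order in the IAO basis, by charge the IAO charge.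

Look at the distance between C5 and C3 and the distance between O1 and C2. At 3% of the stretch of the path in which the bonds change, the electronic energy at B3LYP-D3(BJ)/def2-SVP in the gas phase is 12.1 kcal/mol above the complex of the two partners, with C5-C3 at 2.47 Å (bond order 0.08), O1-C2 at 2.56 Å (0.06).

How high does the path go? The calculation gives a 15.9 kcal/mol barrier above the complex of the two partners, in electronic energy at B3LYP-D3(BJ)/def2-SVP in the gas phase. Beside it stands an 18.1 kcal/mol barrier above the complex of the two partners, in electronic energy at ωB97M-V/def2-TZVP//B3LYP-D3(BJ)/def2-SVP in the gas phase.

Where on the path does that transition state lie? The transition state lies at 22% of the stretch of the path in which the bonds change. And how do you grade that position? Early or late is judged here by the bond orders: on average the two forming bonds have come 19% of their way at the transition state (early under 40%, late over 60%), which makes it early; the place on the way, in per cent of the stretch, is a second measure.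

Do C5-C3 and O1-C2 change together, or one after the other? Along the path C5-C3 changes before O1-C2. In numbers, C5-C3 reaches half of its change at 42% of the stretch of the path in which the bonds change, and O1-C2 reaches half of its change at 58% of that stretch. Along the path the bonds change in one stage.

Now return to C5-C3 and O1-C2 once more. At 76% of the stretch of the path in which the bonds change, the electronic energy at B3LYP-D3(BJ)/def2-SVP in the gas phase is 29.9 kcal/mol below the complex of the two partners, with C5-C3 at 1.56 Å (bond order 1.04), O1-C2 at 1.82 Å (0.77). The path goes on beyond the point at 76% of that stretch: the energy there is still 46.3 kcal/mol above the minimum at the product end of the path. The step has a reaction energy that comes to -76.2 kcal/mol between the minima at the two ends of the path, in electronic energy at B3LYP-D3(BJ)/def2-SVP in the gas phase.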